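`Clc1ccc(C[C:4](c2cn(C3CCCCC3)nn2)=[O:5])c(Cl)c1.[RuH:6]<-1<-2<-3<-4<-56(<-[cH]7[c]1([cH]5[c]4([cH]3[c]72C)C)C)<-[NH2:3]CC[N]6S(c1ccc(cc1)C)(=O)=O`

The chlorinated aromatic ring, its methylene link to C4, the nitrogen heteroaromatic ring with its cyclohexyl group, and the ring ligand and the carbon backbone of the chelate on the metal all come through the step unchanged. The step itself reads `Clc1ccc(C[C:4](c2cn(C3CCCCC3)nn2)=[O:5])c(Cl)c1.[RuH:6]<-1<-2<-3<-4<-56(<-[cH]7[c]1([cH]5[c]4([cH]3[c]72C)C)C)<-[NH2:3]CC[N]6S(c1ccc(cc1)C)(=O)=O>>Clc1ccc(C[C@H:4](c2cn(C3CCCCC3)nn2)[OH:5])c(Cl)c1.[Ru:6]<-1<-2<-3<-4<-56(<-[cH]7[c]1(C)[cH]2[c]3([cH]5[c]47C)C)[NH:3]CC[N]6S(=O)(=O)c1ccc(cc1)C`. In kind, the step is a transfer of two hydrogens, one from ruthenium and one from nitrogen, to a carbonyl group. The drawing opens with a ketone: C4 is double-bonded to O5 and carries the methylene group and the heteroaromatic ring. At the start Ru6 bears mesitylene and a tosylated ethylenediamine, and this metal also carries H6 as a hydride, while N3, the amine nitrogen of the chelate, carries H3 as the proton. The other nitrogen of the chelate bears the tosyl group and stays bonded to Ru6 throughout. The origin of both energies and geometries is OrbMol v2, a neural network potential. By the drawing, C4-H6 and O5-H3 form while Ru6-H6 and N3-H3 break. The drawing ends on a secondary alcohol with C4 as its stereocentre, together with a ruthenium complex in which N3 is an amido nitrogen.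

The drawing leaves several matters open. Do the partners stay separate, or do they form a held pair? On which side of the carbonyl group does the hydride arrive? How far has each hydrogen travelled at the transition state? Do hydride and proton travel in concert, or does a charged intermediate lie between their moves? What does the climb cost, and where does the final form lie against the start?

The two molecules form a single complex at the start and at the end. In the arrangement computed, the aromatic ring on C4 points away from the ring ligand of Ru6. Bond lengths at the start and the end are left out, as too few were checked. The saddle point carries the description of shape. The hydride still bridges metal and carbon at the transition state, nearer to carbon, while the proton is on the move. At the top C4-H6 measures 1.22 Å, and at the top Ru6-H6 reads 1.85 Å. N3-H3 measures 1.18 Å at the top, and O5-H3 is 1.32 Å at the top. O5-C4 is 1.32 Å at the top, and at the top Ru6-N3 comes to 2.09 Å. The angle Ru6-H6-C4 measures 150° at the top, and at the top the angle N3-H3-O5 comes to 164°. The path runs through to the alcohol, and it is less sure that no ion pair, with the hydride alone moved, lies on the way behind a saddle point of its own.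

The energies come last. OrbMol v2 approximates ωB97M-V/def2-TZVPD, and a small network taught at this level on like steps corrected its electronic energies. Electronic energies include no zero-point energy, while a hydrogen moves in this step. Gas-phase electronic energy is meant, measured from the first minimum. The forward path crosses a 17.1 kcal/mol barrier. The barrier counts from one arrangement and conformer of the partners, and a lower one is not ruled out. The alcohol complex faces a return barrier of 15.3 kcal/mol. Counted from the start, the final form is 1.8 kcal/mol higher.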